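`CO[C:2]1=[C:3](OC)[CH2:4][S:8](=O)(=O)[CH2:9]1`

How high is the barrier for this ring to lose sulfur dioxide, and which of the quoted numbers should I call the barrier?

Start with what the drawing shows. The ring has five members, one of them sulfur. S8 carries two oxygens and is bonded to the methylene carbons C4 and C9. C4 is bonded to C3 and C9 to C2, and those two carbons share the ring double bond. A methoxy group sits on C2 and another on C3. The step as drawn is `CO[C:2]1=[C:3](OC)[CH2:4][S:8](=O)(=O)[CH2:9]1>>CO[C:2]([C:3](OC)=[CH2:4])=[CH2:9].O=[S:8]=O`.

The step drawn here, read from left to right, is a cheletropic loss of sulfur dioxide from a 3-sulfolene to a diene.

To reach the products, C4-S8 and C9-S8 break, C4-C3 and C2-C9 rise to double bonds, and C3-C2 drops to a single bond.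

From the structures the forecaster expected the methoxy groups to ease the step relative to the unsubstituted parent. It reasoned that they would push electron density into the starting double bond and conjugate with the new diene. It expected a twist of the product diene to give back part of that gain. For the whole step the forecaster reasoned that two carbon-sulfur bonds and one carbon-carbon pi bond would be traded for two carbon-carbon pi bonds and stronger sulfur-oxygen bonding in the free molecule. It expected that trade to cost some energy. It also expected the methoxy groups to temper that cost.

One convention before any number: what follows is electronic energy at ωB97M-V/def2-TZVP on geometries from B3LYP-D3(BJ)/def2-SVP in the gas phase wherever nothing else is named, with each barrier counted from the reactant at its lowest located minimum.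

For this step the calculation finds a barrier in electronic energy above the reactant at its lowest located minimum at ωB97M-V/def2-TZVP//B3LYP-D3(BJ)/def2-SVP in the gas phase that comes to 32.2 kcal/mol.

The blind forecast of 34.0 kcal/mol for the barrier in electronic energy above the reactant at its lowest located minimum at ωB97M-V/def2-TZVP//B3LYP-D3(BJ)/def2-SVP in the gas phase was 1.8 kcal/mol too high, which counts as a hit.

That is the bottom of a ladder of quantities for one and the same saddle point. Next on the ladder stands a barrier in electronic energy with zero-point energy above the reactant at its lowest located minimum at ωB97M-V/def2-TZVP//B3LYP-D3(BJ)/def2-SVP in the gas phase that comes to 30.4 kcal/mol. One rung on comes a barrier in enthalpy above the reactant at its lowest located minimum at ωB97M-V/def2-TZVP//B3LYP-D3(BJ)/def2-SVP in the gas phase that comes to 30.5 kcal/mol.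

The free energy of activation is the free energy of the saddle point minus that of the reactant, and it is the quantity that enters a rate expression.

Here the computed value is a barrier in free energy (harmonic, 1 atm) above the reactant at its lowest located minimum at ωB97M-V/def2-TZVP//B3LYP-D3(BJ)/def2-SVP in the gas phase that comes to 29.8 kcal/mol. A different treatment of the soft vibrations brings a barrier in free energy (low modes after Grimme, 1 atm) above the reactant at its lowest located minimum at ωB97M-V/def2-TZVP//B3LYP-D3(BJ)/def2-SVP in the gas phase that comes to 30.0 kcal/mol.

The last thing to vary is the standard state. The two entries there are a barrier in free energy (harmonic, 1 M) above the reactant at its lowest located minimum at ωB97M-V/def2-TZVP//B3LYP-D3(BJ)/def2-SVP in the gas phase that comes to 29.8 kcal/mol and a barrier in free energy (low modes after Grimme, 1 M) above the reactant at its lowest located minimum at ωB97M-V/def2-TZVP//B3LYP-D3(BJ)/def2-SVP in the gas phase that comes to 30.0 kcal/mol.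

Now to where the step leads. The calculation arrives at a reaction energy of 3.8 kcal/mol in electronic energy between the minima at the two ends of the path at ωB97M-V/def2-TZVP//B3LYP-D3(BJ)/def2-SVP in the gas phase. Beside it stands a reaction energy of -10.2 kcal/mol in electronic energy between the minima at the two ends of the path at B3LYP-D3(BJ)/def2-SVP in the gas phase. The third figure is a reaction energy of 8.8 kcal/mol in electronic energy between the separate, relaxed molecules of the two sides at ωB97M-V/def2-TZVP//B3LYP-D3(BJ)/def2-SVP in the gas phase. Finally, on the reaction energy: the blind forecast of 6.0 kcal/mol for the reaction energy in electronic energy between the separate, relaxed molecules of the two sides at ωB97M-V/def2-TZVP//B3LYP-D3(BJ)/def2-SVP in the gas phase was 2.8 kcal/mol too low.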